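I start with what is drawn. The ylide is `C/[N+:2]([CH2-:7])=[CH:9]/C#N`. N2 carries a methyl group and a formal positive charge. C7 is a bare methylene end with the formal negative charge. C9 carries the cyano group. The alkene is `CC(=O)O[CH:4]=[CH2:6]`. C4 bears the acetoxy oxygen, and C6 is an unsubstituted methylene end.

Which bonds must change? C9-C6 forms. C7-C4 forms. That closes a five-membered ring, the product `CC(=O)O[C@H:4]1[CH2:7][N:2](C)[C@H:9](C#N)[CH2:6]1`. The shape of the transition state is endo.

Now I want a sense of the energies. The forecaster reasoned that the acetoxy group makes the alkene a poorly activated partner. It thought that the pairing with the cyano-stabilised ylide is not a strongly polarised one. The barrier should therefore be moderate, the forecaster argued, and above that of acrylate-type partners. For the reaction energy, the forecaster reasoned that the ylide stands high in energy and that two strong single bonds replace a delocalised system and a weak alkene bond. It expected the loss of conjugation with the cyano group to take some of that release back.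

I fix the convention: what follows is electronic energy at ωB97M-V/def2-TZVP on geometries from B3LYP-D3(BJ)/def2-SVP in the gas phase wherever nothing else is named, with each barrier counted from the separated molecules. For this saddle point the calculation gives a barrier of 2.5 kcal/mol in electronic energy above the separated molecules at ωB97M-V/def2-TZVP//B3LYP-D3(BJ)/def2-SVP in the gas phase. On the barrier, the blind forecast of 12.0 kcal/mol for the barrier in electronic energy above the separated molecules at ωB97M-V/def2-TZVP//B3LYP-D3(BJ)/def2-SVP in the gas phase came out 9.5 kcal/mol too high. The two sides of the reaction are separated by a reaction energy of -65.2 kcal/mol in electronic energy between the separate, relaxed molecules of the two sides at ωB97M-V/def2-TZVP//B3LYP-D3(BJ)/def2-SVP in the gas phase. The blind forecast of -35.0 kcal/mol for the reaction energy in electronic energy between the separate, relaxed molecules of the two sides at ωB97M-V/def2-TZVP//B3LYP-D3(BJ)/def2-SVP in the gas phase came out 30.2 kcal/mol too high.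

One saddle point, several ways to quote it. I go through them in order. Zero-point energy is the vibrational energy that a molecule keeps even in its lowest state. Adding it, I get a barrier of 4.3 kcal/mol in electronic energy with zero-point energy above the separated molecules at ωB97M-V/def2-TZVP//B3LYP-D3(BJ)/def2-SVP in the gas phase. Next the enthalpy: going from electronic energy to enthalpy at B3LYP-D3(BJ)/def2-SVP in the gas phase moves the barrier, counted from the separated molecules, by 0.9 kcal/mol, which counts as about the same. Then free energy, where going from electronic energy to free energy (harmonic, 1 atm) at B3LYP-D3(BJ)/def2-SVP in the gas phase raises the barrier, counted from the separated molecules, by 15.4 kcal/mol. That leaves me with a barrier of 17.9 kcal/mol in free energy (harmonic, 1 atm) above the separated molecules at ωB97M-V/def2-TZVP//B3LYP-D3(BJ)/def2-SVP in the gas phase. I change the treatment of the low modes and find a barrier of 18.3 kcal/mol in free energy (low modes after Grimme, 1 atm) above the separated molecules at ωB97M-V/def2-TZVP//B3LYP-D3(BJ)/def2-SVP in the gas phase. I change the standard state as well and arrive at a barrier of 16.4 kcal/mol in free energy (low modes after Grimme, 1 M) above the separated molecules at ωB97M-V/def2-TZVP//B3LYP-D3(BJ)/def2-SVP in the gas phase.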